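Let us start with what we can read off the board: `COc1ccccc1[C:6]([CH2:7][O:2][CH:9]=[CH2:5])=[CH2:4]>>COc1ccccc1[C:6](=[CH2:7])[CH2:4][CH2:5][CH:9]=[O:2]`. On the left, C6 carries the methoxy-bearing phenyl ring. It is double-bonded to the methylene end C4 and single-bonded to C7, a methylene that bears the ether oxygen O2. From O2 the chain runs on to the vinyl group, C9 and C5.

The step drawn here, read from left to right, is a Claisen-type [3,3]-sigmatropic rearrangement of an allyl vinyl or allyl aryl ether, sulfide or amine.

Reading across the arrow, C5-C4 forms and O2-C7 breaks. C9-O2 rises to a double bond, and so does C7-C6. C5-C9 drops to a single bond, and so does C6-C4. At the transition state the reacting atoms form a ring of six atoms, C4, C6, C7, O2, C9 and C5, in a boat.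

What should we make of this from the structures alone? The forecaster reasoned that the step would swap a carbon-oxygen single bond and a carbon-carbon double bond for a carbon-oxygen double bond and a carbon-carbon single bond. It expected that exchange to be strongly downhill. The forecaster expected the aryl conjugation to be roughly conserved from one end to the other, so that the ring would do little to the reaction energy. For the barrier, the forecaster reasoned that the aryl group should give slight help. It thought that a boat ring should cost more than a chair ring.

Now we need numbers, so we agree on terms: what follows is electronic energy at ωB97M-V/def2-TZVP on geometries from B3LYP-D3(BJ)/def2-SVP in the gas phase, with each barrier counted from the reactant at its lowest located minimum, wherever nothing else is named. The calculation places the saddle point at a 35.7 kcal/mol barrier in electronic energy above the reactant at its lowest located minimum at ωB97M-V/def2-TZVP//B3LYP-D3(BJ)/def2-SVP in the gas phase.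

The blind forecast of 35.0 kcal/mol for the barrier in electronic energy above the reactant at its lowest located minimum at ωB97M-V/def2-TZVP//B3LYP-D3(BJ)/def2-SVP in the gas phase proved 0.7 kcal/mol too low, which counts as a hit.

Let us walk through the other kinds of energy. Zero-point energy is the vibrational energy that a molecule keeps even in its lowest state. Counting it brings us to a 34.4 kcal/mol barrier in electronic energy with zero-point energy above the reactant at its lowest located minimum at ωB97M-V/def2-TZVP//B3LYP-D3(BJ)/def2-SVP in the gas phase. Next in line is a 34.0 kcal/mol barrier in enthalpy above the reactant at its lowest located minimum at ωB97M-V/def2-TZVP//B3LYP-D3(BJ)/def2-SVP in the gas phase. With harmonic modes we reach a 35.5 kcal/mol barrier in free energy (harmonic, 1 atm) above the reactant at its lowest located minimum at ωB97M-V/def2-TZVP//B3LYP-D3(BJ)/def2-SVP in the gas phase. The other standard state comes to a 35.5 kcal/mol barrier in free energy (harmonic, 1 M) above the reactant at its lowest located minimum at ωB97M-V/def2-TZVP//B3LYP-D3(BJ)/def2-SVP in the gas phase. Treating the low modes separately, we write down a 35.0 kcal/mol barrier in free energy (low modes after Grimme, 1 atm) above the reactant at its lowest located minimum at ωB97M-V/def2-TZVP//B3LYP-D3(BJ)/def2-SVP in the gas phase. Its partner at the other standard state is a 35.0 kcal/mol barrier in free energy (low modes after Grimme, 1 M) above the reactant at its lowest located minimum at ωB97M-V/def2-TZVP//B3LYP-D3(BJ)/def2-SVP in the gas phase.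

From where do we count? So far we have counted from the reactant at its lowest located minimum. The path has its own starting point, which gives a 33.8 kcal/mol barrier in electronic energy above the minimum at the reactant end of the path at ωB97M-V/def2-TZVP//B3LYP-D3(BJ)/def2-SVP in the gas phase.

Now to where the step leads. We begin with a -18.3 kcal/mol reaction energy in electronic energy between the minima at the two ends of the path at B3LYP-D3(BJ)/def2-SVP in the gas phase. We then have a -19.4 kcal/mol reaction energy in electronic energy between the minima at the two ends of the path at ωB97M-V/def2-TZVP//B3LYP-D3(BJ)/def2-SVP in the gas phase. The step ends with a -17.6 kcal/mol reaction energy in electronic energy between the reactant and the product, each at its lowest located minimum at ωB97M-V/def2-TZVP//B3LYP-D3(BJ)/def2-SVP in the gas phase. The blind forecast of -20.0 kcal/mol for the reaction energy in electronic energy between the reactant and the product, each at its lowest located minimum at ωB97M-V/def2-TZVP//B3LYP-D3(BJ)/def2-SVP in the gas phase proved 2.4 kcal/mol too low.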